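What sits on the reacting atoms? In `[N-:4]=[N+:8]=[O:2].CCO[CH:7]=[C:1](C)C>>CCO[C@H:7]1[N:4]=[N:8][O:2][C:1]1(C)C`, C7 carries an ethoxy group and one hydrogen, while C1 carries two methyl groups. O2 and N4 are the two ends of `[N-:4]=[N+:8]=[O:2]`, with N8 between them. The step drawn here, read from left to right, is a 1,3-dipolar cycloaddition of nitrous oxide to an alkene. Two bonds form, O2-C1 and N4-C7, and the product holds a ring of five atoms: C1, C7, N4, N8 and O2. C1-C7 drops to a single bond, and so does O2-N8.

What could be said before any calculation? The forecaster reasoned that nitrous oxide should be a poor dipole because its frontier orbitals should sit far from those of the alkene. It reasoned that the ethoxy group on C7 should help somewhat, and it expected the two methyl groups on C1 to offset part of that help. The forecaster reasoned that trading two pi bonds for two sigma bonds should release energy. It expected the weak nitrogen-oxygen single bond of the new ring and the lost conjugation of the ethoxy group to give part of that back.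

A barrier means nothing until its terms are fixed. Throughout, energies are given in electronic energy at ωB97M-V/def2-TZVP//B3LYP-D3(BJ)/def2-SVP in the gas phase and a barrier is counted from the separated molecules, unless something else is named. How high is the saddle point, then? The calculation arrives at a 29.4 kcal/mol barrier above the separated molecules, in electronic energy at ωB97M-V/def2-TZVP//B3LYP-D3(BJ)/def2-SVP in the gas phase. On this height, the blind forecast of 28.0 kcal/mol for the barrier in electronic energy above the separated molecules at ωB97M-V/def2-TZVP//B3LYP-D3(BJ)/def2-SVP in the gas phase turned out 1.4 kcal/mol too low, which counts as a hit.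

Is bare electronic energy enough? Zero-point energy is the vibrational energy that a molecule keeps even in its lowest state. With it included, the step shows a 30.3 kcal/mol barrier above the separated molecules, in electronic energy with zero-point energy at ωB97M-V/def2-TZVP//B3LYP-D3(BJ)/def2-SVP in the gas phase. Enthalpy gives a 29.5 kcal/mol barrier above the separated molecules, in enthalpy at ωB97M-V/def2-TZVP//B3LYP-D3(BJ)/def2-SVP in the gas phase. And what of free energy? The harmonic treatment brings a 41.6 kcal/mol barrier above the separated molecules, in free energy (harmonic, 1 atm) at ωB97M-V/def2-TZVP//B3LYP-D3(BJ)/def2-SVP in the gas phase. The low modes after Grimme give a 41.6 kcal/mol barrier above the separated molecules, in free energy (low modes after Grimme, 1 atm) at ωB97M-V/def2-TZVP//B3LYP-D3(BJ)/def2-SVP in the gas phase. A change of standard state gives a 39.7 kcal/mol barrier above the separated molecules, in free energy (harmonic, 1 M) at ωB97M-V/def2-TZVP//B3LYP-D3(BJ)/def2-SVP in the gas phase.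

Must the count start from the separated molecules? The two partners can first form a complex, and the minimum at the reactant end of the path is a starting point of its own. From there, the step shows a 33.1 kcal/mol barrier above the complex of the two partners, in electronic energy at ωB97M-V/def2-TZVP//B3LYP-D3(BJ)/def2-SVP in the gas phase. The free-energy count from that complex shows a 37.0 kcal/mol barrier above the complex of the two partners, in free energy (harmonic, 1 M) at ωB97M-V/def2-TZVP//B3LYP-D3(BJ)/def2-SVP in the gas phase.

Where does the step lead? The two sides show a reaction energy that comes to -13.9 kcal/mol between the separate, relaxed molecules of the two sides, in electronic energy at ωB97M-V/def2-TZVP//B3LYP-D3(BJ)/def2-SVP in the gas phase. On this balance, the blind forecast of -20.0 kcal/mol for the reaction energy in electronic energy between the separate, relaxed molecules of the two sides at ωB97M-V/def2-TZVP//B3LYP-D3(BJ)/def2-SVP in the gas phase turned out 6.1 kcal/mol too low. The path shows a reaction energy that comes to -10.1 kcal/mol between the minima at the two ends of the path, in electronic energy at ωB97M-V/def2-TZVP//B3LYP-D3(BJ)/def2-SVP in the gas phase. Its two ends also show a reaction energy that comes to -3.3 kcal/mol between the minima at the two ends of the path, in electronic energy at B3LYP-D3(BJ)/def2-SVP in the gas phase.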